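In `C=C/[C:4](N)=[C:7](/[C:8]#N)[OH:2]>>[H]/[O+:2]=[C-:7]\[C:4](N)(C=C)[C:8]#N` C4-C8 has to form and C7-C8 has to break. In this step, as in every member of its class, a carbon-carbon bond forms, a carbon-carbon bond breaks, a carbon-oxygen single bond becomes a double bond and a carbon-carbon double bond becomes a single bond; the members are steps that start from one molecule, all from a public data set and recomputed here. For the class it counts which bonds change and which of them share an atom, nothing else in the molecule; no member has more than 10 non-hydrogen atoms. The reactant is an open-chain enol whose carbon-carbon double bond joins C4 to C7, and it carries no formal charges as drawn. C4 bears an amino group and a vinyl group. C7 bears the hydroxyl group, through O2, and the cyano group, whose carbon is C8. Neither C4 nor C7 bears a hydrogen atom. C8 is the one atom that changes its carbon partner, from C7 to C4. C7-C4 drops to a single bond, and C7-O2 rises to a double bond. At the saddle point C4, C7 and C8 form a three-membered ring, and O2 lies outside it. In the product C4 is a saturated carbon bearing the cyano group, the amino group, the vinyl group and C7. C7 now has two neighbours, C4 and O2, and carries a formal negative charge, while O2, with its hydrogen, carries a formal positive charge. In this class one molecule passes through the saddle point; level, geometries and harmonic frequencies: B3LYP-D3(BJ)/def2-SVP, gas phase; both barriers count from the minimum at the reactant end of the path. No vibration is ever at rest; what all of them keep at absolute zero is the zero-point energy, and its change enters the barrier. -1.9 kcal/mol: that is the correction of this step, whose barrier is 73.9 kcal/mol in electronic energy and 72.0 kcal/mol with zero-point energy. Over 65 counted steps of the class: a median correction of -1.9 kcal/mol, -2.5 kcal/mol to -1.4 kcal/mol for four in five; this step's correction lies inside that range. A margin of 0.6 kcal/mol around the electronic barrier less 1.9 kcal/mol took in at least four in five of these steps: keep it for a further step. Checked on this step itself: 72.0 kcal/mol from the rule, 72.0 kcal/mol from the calculation, a distance of 0.0 kcal/mol, inside the margin.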